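Take the groups at the reacting atoms and read them off the drawing: `CC(C)(C)/[CH:9]=[CH:7]/C(=[OH+])[C:6](C)=[CH2:4]>>CC(C)(C)[C@H:9]1[CH2:4][C+:6](C)C(O)=[CH:7]1`. As drawn, from left to right, this step is a Nazarov cyclisation.

What do you see at C9? A tert-butyl group, one hydrogen and a double bond to C7. C7 carries one hydrogen as well, and its other neighbour is an unlabelled carbon. That carbon is doubly bonded to an oxygen, and the oxygen bears a hydrogen and the formal positive charge of the molecule. On the far side of the unlabelled carbon stands C6, which carries a methyl group and a double bond to C4. And C4? It is a methylene end, with two hydrogens and no other neighbour. Read along the backbone and you pass five carbon atoms in a row: C4, C6, the oxygen-bearing carbon, C7 and C9, with a double bond on each side of the oxygen-bearing carbon.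

Which atoms are joined in the step? The two ends of that row. C4-C9 forms, and it is the one new bond between the labelled atoms. C4-C6 drops to a single bond, and C7-C9 drops to a single bond.

What is new in the product? A five-membered ring of carbon atoms, closed by C4-C9. C9 is now a stereocentre, drawn with one configuration, and C4 is a ring methylene. C6 holds its methyl group and the formal positive charge. The oxygen is now a hydroxyl group, on a carbon that has a ring double bond to C7.

Geometries from B3LYP-D3(BJ)/def2-SVP; on them electronic energies in the gas phase, barriers from the reactant at its lowest located minimum. The barrier of this step: 19.6 kcal/mol at B3LYP/def2-SVP; 17.2 kcal/mol at B3LYP-D3(BJ)/def2-SVP; the move, -2.4 kcal/mol. Eight of ten of the 73 steps of its class computed alike show a move between -2.3 kcal/mol and -0.6 kcal/mol, with a median of -1.5 kcal/mol: this step lies under the lower end of that span. Add the class's median to a barrier at B3LYP/def2-SVP: in eight of ten or more of these steps the sum lay within 0.9 kcal/mol of the barrier at B3LYP-D3(BJ)/def2-SVP; on a next step of the class allow for as much. On this step itself 19.6 kcal/mol with the median added gives 18.1 kcal/mol, 0.9 kcal/mol from the 17.2 kcal/mol at B3LYP-D3(BJ)/def2-SVP: within that allowance; that allowance is the span's longer side: a step can lie beyond the nearer end of the span and within the allowance; without the median added the miss is 2.4 kcal/mol; this step is itself among the 73 steps counted.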